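How high is the barrier of the step below, how long are its two forming bonds at the transition state, and where on the path does that transition state lie?

The forecaster could see the drawn structures, the bonds that change, the level, the medium and the question. It could see no number of the calculation. The step as drawn is `C=CC[N:8]=[N+:1]=[N-:6].C/[CH:2]=[CH:9]/[N+](=O)[O-]>>C=CC[N:8]1[N:1]=[N:6][C@@H:9]([N+](=O)[O-])[C@@H:2]1C`. As drawn, from left to right, this step is a 1,3-dipolar cycloaddition of an azide to an alkene. Partner A is `C=CC[N:8]=[N+:1]=[N-:6]`, which bears N1, N6 and N8, and partner B is `C/[CH:2]=[CH:9]/[N+](=O)[O-]`, which bears C2 and C9.

In partner A, N8 carries the allyl group, N1 is the central nitrogen of the azide and N6 is the terminal one. In partner B, C2 bears the methyl group and C9 bears the nitro group. Two bonds form, N8-C2 and N6-C9. C2-C9 and N1-N8 each drop to a single bond. The product holds a five-membered ring, with the allyl group on one nitrogen and the methyl and nitro groups on neighbouring carbons.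

The forecaster reasoned that the nitro group would pull electron density out of the alkene. It reasoned that this would concentrate the electrophilic character on C2, the carbon remote from the nitro group. The forecaster judged N8 to be the most nucleophilic nitrogen of the azide. It expected the dominant charge-transfer interaction to run between N8 and C2, so it expected N8-C2 to be the shorter of the two forming distances and N6-C9 the longer. The forecaster thought the nitro group should bring the barrier below that of an unactivated alkene with an alkyl azide. It thought the methyl group on C2 should raise the barrier again through slight donation into the alkene. The forecaster inferred its barrier from the balance of these two effects. It pictured both forming bonds as still long relative to their final lengths and both partners as only mildly distorted, so it expected an early transition state.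

The geometry of the saddle point comes next. The optimised structure has N8-C2 measuring 2.04 Å at the transition state. The forecast of 2.15 Å for N8-C2 came out 0.11 Å too long, which counts as a hit. For the second new bond, the calculation finds N6-C9 measuring 2.24 Å. The forecast of 2.35 Å for N6-C9 came out 0.11 Å too long, which counts as a hit. The product end of the path has N8-C2 measuring 1.47 Å at the product end of the path and N6-C9 measuring 1.48 Å.

How far have the bonds come at the saddle point? Here by bond order is meant the Wiberg bond order in the IAO basis, at B3LYP-D3(BJ)/def2-SVP. The new bonds stand at an N8-C2 bond order of 0.39 at the transition state and an N6-C9 bond order of 0.30. Two bonds within the partners show a C2-C9 bond order of 1.45 and an N1-N6 bond order of 2.13. N8-C2 has covered 40% of the way to its product bond order, and N6-C9 has covered 30% of the way to its product bond order. The two forming bonds have made 35% of their change in bond order on average, and the blind forecast that the transition state would be early holds: the transition state is early.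

The energies remain. For all of them, unless the sentence names something else, read every energy as electronic energy at ωB97M-V/def2-TZVP on geometries from B3LYP-D3(BJ)/def2-SVP in the gas phase and every barrier as measured from the separated molecules. On the frontier orbitals of the two partners, the gap from the HOMO of partner B to the LUMO of partner A at B3LYP-D3(BJ)/def2-SVP, 7.2 eV, is larger than the gap from the HOMO of partner A to the LUMO of partner B at B3LYP-D3(BJ)/def2-SVP, 4.7 eV. As for the shape of the path, the path runs in one stage. Across the whole step the calculation gives a reaction energy of -29.6 kcal/mol between the separate, relaxed molecules of the two sides, in electronic energy at ωB97M-V/def2-TZVP//B3LYP-D3(BJ)/def2-SVP in the gas phase. Partner by partner, the electronic distortion energy of partner B at B3LYP-D3(BJ)/def2-SVP in the gas phase, 9.3 kcal/mol, is smaller than that of partner A, 19.1 kcal/mol. The 19.1 kcal/mol of electronic energy to distort partner A, the 9.3 kcal/mol of electronic energy to distort partner B and the electronic interaction energy of -19.7 kcal/mol between them add up to the barrier of 8.7 kcal/mol in electronic energy above the separated molecules at B3LYP-D3(BJ)/def2-SVP in the gas phase. On the medium, at B3LYP-D3(BJ)/def2-SVP, in electronic energy, the SMD (solvation model based on density) continuum model of acetonitrile in place of the gas phase moves the barrier, counted from the separated molecules, by 0.4 kcal/mol: the two values count as about the same. The height of the barrier itself depends on the method: with the saddle point and the minima on both sides kept as optimised at B3LYP-D3(BJ)/def2-SVP, the barrier in electronic energy above the separated molecules in the gas phase comes to 8.7 kcal/mol at B3LYP-D3(BJ)/def2-SVP, 9.0 kcal/mol at B3LYP-D3(BJ)/6-31G(d), 14.4 kcal/mol at B3LYP-D3(BJ)/def2-TZVP, 14.0 kcal/mol at M06-2X/6-311+G(d,p) and 15.7 kcal/mol at ωB97M-V/def2-TZVP. The blind forecast of 16.0 kcal/mol for the barrier in electronic energy above the separated molecules at ωB97M-V/def2-TZVP//B3LYP-D3(BJ)/def2-SVP in the gas phase came out 0.3 kcal/mol too high, which counts as a hit.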